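`NC1(N)N[CH2:7][C:8]1(N)[OH:2]`

Notes on this one, groups at the reacting atoms as drawn: C8 carries an amino group and the hydroxyl group O2-H2, C7 is a methylene with the ring nitrogen as its neighbour, and the ring carbon beside C8 carries two amino groups, all in `NC1(N)N[CH2:7][C:8]1(N)[OH:2]>>NC(N)(N[CH3:7])[C:8](N)=[O:2]`. In this step, as in every member of its class, a carbon-hydrogen bond forms, a carbon-carbon bond breaks, a hydrogen-oxygen bond breaks and a carbon-oxygen single bond becomes a double bond; the members are steps that start from one molecule, all from two public data sets and recomputed here. The sorting looks at the changing bonds and at which of them share an atom, at nothing beyond in the molecule; the members hold up to 10 non-hydrogen atoms.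

The reactant `N[C:8]1([OH:2])[CH2:7]NC1(N)N` is one molecule with one four-membered ring, made of three carbons and one nitrogen. C7 and C8 are direct neighbours in that ring, and C7 carries two hydrogens while C8 carries none. C7-C8 breaks, and that opens the ring. O2-H2 breaks as well, and C7-H2 forms, in the same step. C8-O2 rises to a double bond. At the saddle point the reacting atoms C7, H2, O2 and C8 form a ring of four atoms. The product `[CH3:7]NC(N)(N)[C:8](N)=[O:2]` is an open chain. What is new in it: C7 is a methyl group on the nitrogen, with the former H2 as its third hydrogen, and C8 is the carbon of an amide group, with O2 as its carbonyl oxygen.

One level throughout, B3LYP-D3(BJ)/def2-SVP, gas phase, geometries and harmonic frequencies included; in this class one molecule passes through the saddle point; each barrier is taken from the minimum at the reactant end of the path. At absolute zero the vibrations still hold energy, the zero-point energy; its change up to the saddle point corrects the electronic barrier. -3.9 kcal/mol: that is the correction of this step, whose barrier is 54.3 kcal/mol in electronic energy and 50.4 kcal/mol with zero-point energy. Over 191 counted steps of the class: a median correction of -4.9 kcal/mol, -5.7 kcal/mol to -3.9 kcal/mol for four in five; this step's correction lies at the upper end of that range. On a further step of the class take 4.9 kcal/mol off the electronic barrier and keep a margin of 1.0 kcal/mol: that held in at least four of five counted steps. Applied here the rule yields 49.4 kcal/mol, the calculation 50.4 kcal/mol; that leaves 1.0 kcal/mol, which is inside the margin.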